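`CC[C:9](=[CH2:3])[CH2:6][O:4][C:7](OC)=[S:1]>>CC[C:9]([CH2:3][S:1][C:7](OC)=[O:4])=[CH2:6]`

`CO[C:7]([O:4][CH2:6][C:9](c1ccccc1)=[CH2:3])=[S:1]>>CO[C:7](=[O:4])[S:1][CH2:3][C:9](c1ccccc1)=[CH2:6]`

The two reactions drawn here belong to one class: read from left to right, each is a [3,3] rearrangement of an O-allylic thiono compound to the S-allylic thiolo compound, drawn as one step.

What stays the same in both reactions is the reacting chain. C7 carries a methoxy group, a double bond to S1 and a single bond to O4. O4 is joined to the methylene carbon C6, C6 is joined to C9, and C9 bears a double bond to the terminal methylene carbon C3. In both reactions, S1-C3 forms and O4-C6 breaks, and the reacting atoms S1, C7, O4, C6, C9 and C3 form a ring of six atoms at the transition state. As drawn, C7-O4 rises to a double bond, S1-C7 drops to a single bond, C6-C9 rises to a double bond, and C9-C3 drops to a single bond. The one group that is changed stands on C9: the ethyl member carries an ethyl group there, and the phenyl member carries a phenyl group. C9 is the middle carbon of the allylic unit. It belongs to the reacting ring, and it stands next to C3, which gains a bond to S1, and next to C6, which loses its bond to O4. Each product has the methoxy group on C7, a double bond from C7 to O4, a chain from C7 through S1 to C3 and on to C9, and a terminal methylene carbon C6 double-bonded to C9, which keeps its ethyl or phenyl group.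

Every barrier below is an electronic energy at B3LYP-D3(BJ)/def2-SVP; a barrier means, for both members, the height above the reactant at its lowest located minimum; which barrier is the lower is said only for gaps over 1.0 kcal/mol; the energies in both media rest on the geometries optimised in the gas phase. In the gas phase, the ethyl member has a barrier of 27.0 kcal/mol and the phenyl member one of 23.7 kcal/mol: the phenyl member has the lower one, by 3.3 kcal/mol. For the ethyl member the barrier in a conductor-like polarizable continuum model of acetonitrile is 25.2 kcal/mol, for the phenyl member it is 23.1 kcal/mol; the gap is 2.1 kcal/mol, and the lower barrier is the phenyl member's. Going from the gas phase to the conductor-like model of acetonitrile, the barrier of the ethyl member moves by -1.8 kcal/mol, that of the phenyl member by -0.6 kcal/mol; the gap between the two, counted as the phenyl member's barrier less the ethyl member's, changes from -3.3 kcal/mol to -2.1 kcal/mol, by 1.2 kcal/mol. Taking the counted pairs of the class together, 143 pairs of 121 reactions, the sizes of the moves have these medians: 1.6 kcal/mol for a barrier, 0.5 kcal/mol for a gap; for eight of ten gaps the move is 1.3 kcal/mol or less; where the gap is called in the gas phase, in 79 pairs, the order holds in the conductor-like model of acetonitrile in 53, turns in none and is too close to call in 26; this pair is one of those counted. Turning to a further pair of the class, the estimate of the gap in the conductor-like model of acetonitrile is the gap in the gas phase, to within 1.3 kcal/mol in eight cases of ten; the barriers themselves move at least twice as far: 1.6 kcal/mol in the median against 0.5 kcal/mol; the 1.3 kcal/mol comes from the spread of the gaps' moves and holds nothing of the error of the continuum model. This pair's own move of the gap, 1.2 kcal/mol, lies within the 1.3 kcal/mol of eight in ten; the pair's order holds: the phenyl member has the lower barrier in the gas phase and in the conductor-like model of acetonitrile.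

How often such an estimate holds was counted on some computed cases of the class; for further cases it may hold less often.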